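`COC(=O)[C:8](=[CH2:6])[CH2:1][S:2][C:7]#[N:3]>>COC(=O)[C:8]([CH2:6][N:3]=[C:7]=[S:2])=[CH2:1]`

`O=C[C:8](=[CH2:6])[CH2:1][S:2][C:7]#[N:3]>>O=C[C:8]([CH2:6][N:3]=[C:7]=[S:2])=[CH2:1]`

Read from left to right, both reactions drawn here are of one class: each is a [3,3]-sigmatropic rearrangement of an allylic cyanate or thiocyanate to an isocyanate or isothiocyanate.

The methoxycarbonyl member and the formyl member share one reacting framework. In each reactant, the methylene carbon C1 is bonded to the sulfur atom S2, and S2 carries a cyano group, in which C7 is triple-bonded to N3. C1 is also attached to C8, which is double-bonded to the terminal methylene carbon C6. In both reactions, N3-C6 forms and S2-C1 breaks. The six atoms C1, S2, C7, N3, C6 and C8 make up the ring of the transition state. As drawn, C7-S2 rises to a double bond, N3-C7 becomes a double bond, C1-C8 rises to a double bond, and C8-C6 drops to a single bond. The one changed group stands on C8: a methoxycarbonyl group in the methoxycarbonyl member and a formyl group in the formyl member. C8 gains no neighbour and loses none, and it is directly bonded to C1 and C6, the two carbons at which the drawn sigma bonds change. Each product is an isothiocyanate: C6 carries N3, which is linked through C7 to S2, while C1 is the terminal methylene carbon of the new double bond to C8.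

Gaps of 1.0 kcal/mol or less are left uncalled; electronic energy and the level B3LYP-D3(BJ)/def2-SVP hold for every barrier here; either member's barrier starts from the reactant at its lowest located minimum; the geometries come from the gas phase for both media.

The barriers in the gas phase are 19.0 kcal/mol for the methoxycarbonyl member and 20.1 kcal/mol for the formyl member: the methoxycarbonyl member has the lower one, by 1.1 kcal/mol.

The methoxycarbonyl member's barrier stands at 19.3 kcal/mol and the formyl member's at 20.5 kcal/mol in a conductor-like polarizable continuum model of toluene, a gap of 1.2 kcal/mol with the methoxycarbonyl member as the lower.

With the change of medium the methoxycarbonyl member's barrier moves by +0.3 kcal/mol and the formyl member's by +0.4 kcal/mol; the formyl member's barrier less the methoxycarbonyl member's makes a gap of +1.1 kcal/mol before the change and of +1.2 kcal/mol after, a move of 0.1 kcal/mol.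

Taking the counted pairs of the class together, 206 pairs of 148 reactions, a barrier's move has a median size of 0.6 kcal/mol, a gap's move one of 0.4 kcal/mol, and eight of ten gaps move by no more than 1.1 kcal/mol; where the gap is called in the gas phase, in 141 pairs, the order holds in the conductor-like model of toluene in 137, turns in none and is too close to call in 4; this pair is among those counted.

Turning to a further pair of the class, carry the gap over from the gas phase to the conductor-like model of toluene unchanged and allow 1.1 kcal/mol, which covers eight cases of ten; the barriers themselves move somewhat further: 0.6 kcal/mol in the median against 0.4 kcal/mol, less than twice as far; none of these numbers says how accurate the continuum model is.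

With 0.1 kcal/mol, the move of this pair's gap lies within the 1.1 kcal/mol that eight of ten keep; the pair's order holds: the methoxycarbonyl member has the lower barrier in the gas phase and in the conductor-like model of toluene.

How often such an estimate holds was counted on some computed cases of the class; for further cases it may hold less often.

B3LYP-D3(BJ)/def2-SVP puts the gas-phase barriers too low: on the same geometries ωB97M-V/def2-TZVP gives 26.9 kcal/mol for the methoxycarbonyl member and 27.9 kcal/mol for the formyl member.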